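How high is the barrier of the step drawn below at each level of theory on one set of structures, and how far does each level stand from the level of the geometry?

As drawn, the step is `CCC[C:2]([CH-:6][N+:4]#[C:3]C)=[C:5](C)[CH3:10]>>CCC/[C:2](=[CH:6]/[N:4]=[CH:3]/C)[C:5](C)=[CH2:10]`. On the left, C3 carries a methyl group and is triple-bonded to N4, which bears the formal positive charge. N4 is joined to C6, a carbon with one hydrogen and the formal negative charge. C6 stands on C2, which carries a propyl group and a double bond to C5. C5 carries two methyl groups, and one of these is C10, the carbon that holds H10. Counting along the chain from C10 through C5, C2, C6 and N4 to C3 gives six atoms. On the right, the former H10 stands on C3, and C10 is a methylene end. H10-C10 breaks and H10-C3 forms. C10-C5 rises to a double bond, C2-C6 rises to a double bond, C5-C2 drops to a single bond, and C3-N4 drops to a double bond. The step drawn here, read from left to right, is a [1,6] shift of hydrogen from a methyl group, cis to the dipole on the far carbon of the vinyl group, to the nitrile carbon of a C-vinyl nitrile ylide, giving a 2-azatriene.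

The saddle point and the minima on both sides were optimised at B3LYP-D3(BJ)/def2-SVP, and every other level here is a single point on those structures. How high does the saddle point stand above the reactant, what is the reaction energy, and how far from the barrier does each further level stand? Here the level is B3LYP-D3(BJ)/def2-SVP in the gas phase, energies are told in electronic energy and a barrier is measured from the reactant at its lowest located minimum, save where something else is named. The calculation gives the step a 13.1 kcal/mol barrier at B3LYP-D3(BJ)/def2-SVP in the gas phase, in electronic energy, above the reactant at its lowest located minimum. Next to it stands a reaction energy of -22.0 kcal/mol at B3LYP-D3(BJ)/def2-SVP in the gas phase, in electronic energy, between the reactant and the product, each at its lowest located minimum.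

The first single point keeps the basis set of the optimisation and gives the step a 14.2 kcal/mol barrier at B3LYP/def2-SVP//B3LYP-D3(BJ)/def2-SVP in the gas phase, in electronic energy, above the reactant at its lowest located minimum. A reaction energy of -21.4 kcal/mol at B3LYP/def2-SVP//B3LYP-D3(BJ)/def2-SVP in the gas phase, in electronic energy, between the reactant and the product, each at its lowest located minimum comes with it. From B3LYP-D3(BJ)/def2-SVP to B3LYP/def2-SVP//B3LYP-D3(BJ)/def2-SVP the barrier, counted from the reactant at its lowest located minimum, rises by 1.1 kcal/mol; both barriers are in electronic energy in the gas phase.

A second functional on that basis set yields an 11.5 kcal/mol barrier at PBE0-D3(BJ)/def2-SVP//B3LYP-D3(BJ)/def2-SVP in the gas phase, in electronic energy, above the reactant at its lowest located minimum. Beside it stands a reaction energy of -21.7 kcal/mol at PBE0-D3(BJ)/def2-SVP//B3LYP-D3(BJ)/def2-SVP in the gas phase, in electronic energy, between the reactant and the product, each at its lowest located minimum. From B3LYP-D3(BJ)/def2-SVP to PBE0-D3(BJ)/def2-SVP//B3LYP-D3(BJ)/def2-SVP the barrier, counted from the reactant at its lowest located minimum, falls by 1.6 kcal/mol; both barriers are in electronic energy in the gas phase.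

Now the basis set changes while the functional of the optimisation stays. This single point returns a 14.5 kcal/mol barrier at B3LYP-D3(BJ)/def2-TZVP//B3LYP-D3(BJ)/def2-SVP in the gas phase, in electronic energy, above the reactant at its lowest located minimum. A reaction energy of -22.3 kcal/mol at B3LYP-D3(BJ)/def2-TZVP//B3LYP-D3(BJ)/def2-SVP in the gas phase, in electronic energy, between the reactant and the product, each at its lowest located minimum comes with it. From B3LYP-D3(BJ)/def2-SVP to B3LYP-D3(BJ)/def2-TZVP//B3LYP-D3(BJ)/def2-SVP the barrier, counted from the reactant at its lowest located minimum, rises by 1.4 kcal/mol; both barriers are in electronic energy in the gas phase.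

On that basis set a further functional remains, and it gives the step a 16.7 kcal/mol barrier at M06-2X/def2-TZVP//B3LYP-D3(BJ)/def2-SVP in the gas phase, in electronic energy, above the reactant at its lowest located minimum. Beside it stands a reaction energy of -24.6 kcal/mol at M06-2X/def2-TZVP//B3LYP-D3(BJ)/def2-SVP in the gas phase, in electronic energy, between the reactant and the product, each at its lowest located minimum. From B3LYP-D3(BJ)/def2-SVP to M06-2X/def2-TZVP//B3LYP-D3(BJ)/def2-SVP the barrier, counted from the reactant at its lowest located minimum, rises by 3.6 kcal/mol; both barriers are in electronic energy in the gas phase.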